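Problem. A ketene that also carries an aldehyde rearranges in one step to a cyclopropene bearing a formate ester: `C[C:9](C)(C=[C:6]=[O:4])[CH:2]=O>>C[C:9]1(C)C=[C:6]1[O:4][CH:2]=O`. Energies are given in electronic energy at B3LYP-D3/TZVP in the gas phase, unless something else is named, and a barrier is counted from the reactant as the data set optimised it on its own. The energies are the RGD1 data set's own, at B3LYP-D3/TZVP; the set assigned the saddle point to this reaction with a trained classifier and reports no path followed from it at a DFT level; bond orders and charges are ours, at B3LYP-D3(BJ)/def2-SVP on the data set's geometries. How high is the barrier, and which of the two bonds C9-C2 and C2-O4 is further along at the transition state?

Solution. Read the reactant as drawn. C9 is the quaternary carbon: it holds two methyl groups, the aldehyde carbon C2, and the unlabelled carbon at the near end of the ketene. C6 is the central ketene carbon and O4 is the ketene oxygen. In the product, C9, C6 and that unlabelled carbon make up a three-membered ring with one double bond, and O4 sits on C6 as the ester oxygen of a formate whose carbon is C2.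

Setting the two drawings side by side gives the bond list. C9-C2 breaks, C2-O4 forms, and C9-C6 forms, which closes the small ring. C6-O4 is a double bond in the reactant and drops to a single bond in the product. The formyl group thus changes its partner, and the four atoms C9, C2, O4 and C6 form a four-membered ring at the transition state.

What does that ring look like at the saddle point? The geometry shows 1.75 Å for C9-C6 and 1.80 Å for C2-O4 and 2.22 Å for C9-C2 at the transition state.

How far has each bond changed there? A word on the measure: the charges are IAO charges and the bond orders are of Wiberg's kind, in the IAO basis, at B3LYP-D3(BJ)/def2-SVP on the data set's geometries. For the bond that breaks, C9-C2 stands at 70% of its change in bond order at the transition state. For the new bond to oxygen, C2-O4 stands at 39% of its change in bond order. On the comparison the problem asks for: at the transition state, C9-C2 is further along than C2-O4. For the bond that closes the ring, C9-C6 stands at 51% of its change in bond order at the transition state. The carbonyl of the ketene appears as C6-O4 with a bond order of 1.33.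

Where does the saddle point stand between the two sides? Here the three forming and breaking bonds have made 53% of their change in bond order on average, and the saddle point is central.

How high is the climb? The calculation gives a barrier of 78.5 kcal/mol in electronic energy at B3LYP-D3/TZVP in the gas phase (above the reactant as the data set optimised it on its own).

What does the product cost or return against the reactant? The calculation gives a reaction energy of 36.7 kcal/mol in electronic energy at B3LYP-D3/TZVP in the gas phase (between the molecules of the two sides, each as the data set optimised it on its own).

And the way back, out of the cyclopropene? For that direction the calculation gives a reverse barrier of 41.8 kcal/mol in electronic energy at B3LYP-D3/TZVP in the gas phase (above the product as the data set optimised it on its own).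

Answer: a barrier of 78.5 kcal/mol in electronic energy at B3LYP-D3/TZVP in the gas phase (above the reactant as the data set optimised it on its own); C9-C2 further along than C2-O4 at the transition state.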